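What changes, atom by atom, when methanol meets this carbonyl oxide?

Let us begin with the drawing, `c1coc(C[C:7](Cc2ncco2)=[O+:5][O-:1])n1.C[OH:4]>>C[O:4][C:7](Cc1ncco1)(Cc1ncco1)[O:5][OH:1]`, and with what sits at the reacting atoms. C7 carries two methylene groups, and each of them leads on to an oxazole ring, attached at the ring carbon between its oxygen and its nitrogen. C7 is also double-bonded to O5, and O5 bears O1 as the end atom of a chain of two oxygens.

The step drawn here, read from left to right, is an addition of the O-H bond of a single water or alcohol molecule across a carbonyl oxide, computed in the gas phase.

Take the molecules one at a time. On the left, the carbonyl oxide has a formal positive charge on O5 and a formal negative charge on O1. Its partner is methanol, in which O4 bears a methyl group and H4. On the right stands a single neutral molecule with no formal charges. Its C7 has four single bonds: to the two methylene carbons, to O5 and to O4. O4 is now the oxygen of a methoxy group on C7, and O5 and O1 make up a hydroperoxy group, with H4 at its end.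

Two bonds are new on the product side. C7-O4 forms between the methanol oxygen and the carbon of the carbonyl oxide, and O1-H4 forms at the end of the oxygen chain. One bond is gone: O4-H4 breaks, as H4 passes from O4 to O1. C7-O5 drops to a single bond.

A reaction energy is the difference between the separate, relaxed molecules of the two sides; one set of geometries, optimised at B3LYP-D3(BJ)/def2-SVP, serves both levels; the energies are electronic, in the gas phase. At B3LYP/def2-SVP this step's reaction energy is -45.2 kcal/mol; at B3LYP-D3(BJ)/def2-SVP it is -51.3 kcal/mol, a shift of -6.1 kcal/mol. For this class (95 counted steps), the same change of level shifts the reaction energy by -4.5 kcal/mol in the median, by -6.9 kcal/mol to -2.8 kcal/mol in eight of ten; this step, one of those counted, lies inside that span. With a further step of this class in hand, take 4.5 kcal/mol off its reaction energy at B3LYP/def2-SVP to estimate the one at B3LYP-D3(BJ)/def2-SVP, with a margin of 2.4 kcal/mol (how far that span reaches from its median); the margin tells how well the one level can stand in for the other in this class, not how accurate either is. This step by the rule: -45.2 kcal/mol less 4.5 kcal/mol comes to -49.7 kcal/mol, against -51.3 kcal/mol at B3LYP-D3(BJ)/def2-SVP, 1.6 kcal/mol away, inside the margin.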